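`CC(=O)[C:7](=[O:1])[CH2:3][Si:2](C)(C)C>>CC(=O)[C:7]([O:1][Si:2](C)(C)C)=[CH2:3]`

`C[Si:2](C)(C)[CH2:3][C:7](C1CC1)=[O:1]>>C[Si:2](C)(C)[O:1][C:7](C1CC1)=[CH2:3]`

One class holds both reactions shown: taken from left to right as drawn, either one is a 1,3-shift of a silyl group from carbon to oxygen.

The single change between the two structures is the group on C7: an acetyl group in the acetyl member, a cyclopropyl ring in the cyclopropyl member. Left-hand side, in each member: one molecule, with C7 double-bonded to O1 and singly bonded to the methylene carbon C3, and a trimethylsilyl group bonded through Si2 to C3. Right-hand side, in each member: one molecule again, an isomer of the left-hand one, with that trimethylsilyl group bonded through Si2 to O1 and with C3 as a terminal methylene end on C7. New on the right: Si2-O1. Gone on the right: Si2-C3. C3-C7 rises to a double bond. C7-O1 drops to a single bond. Where the changed group sits: on C7 on both sides, and C7 is itself an atom whose bonds change. O1 and C3 are its neighbours there, and Si2 is bonded to neither the group nor C7. In the acetyl member, the group's carbonyl carbon is the atom bonded to C7; in the cyclopropyl member, one carbon of the three-membered ring is.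

Lower means further towards the negative; at 1.0 kcal/mol or less apart, two reaction energies are too close to call; both reaction energies are defined alike: the difference between the reactant and the product, each at its lowest located minimum, with the left-hand side subtracted; the four reaction energies are electronic energies, computed for the gas phase; the structures of reactants and products were optimised once, at B3LYP-D3(BJ)/def2-SVP, and both levels use them.

The acetyl member has a reaction energy of -15.0 kcal/mol at M06-2X/def2-TZVP, the cyclopropyl member one of -9.9 kcal/mol: the acetyl member is lower in reaction energy by 5.1 kcal/mol.

Taken at ωB97M-V/def2-TZVP, the reaction energy is -12.2 kcal/mol in the acetyl member's case and -7.4 kcal/mol in the cyclopropyl member's; the two differ by 4.8 kcal/mol, with the acetyl member the lower.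

The cyclopropyl member's reaction energy less the acetyl member's equals the energy of an exchange on paper, in which the cyclopropyl member's reaction runs forwards and the acetyl member's backwards.

As the level changes, the acetyl member's reaction energy shifts by +2.8 kcal/mol, the cyclopropyl member's by +2.5 kcal/mol; the difference between the two changes by 0.3 kcal/mol, from +5.1 kcal/mol to +4.8 kcal/mol.

For 196 pairs from 185 reactions of the class, this change of level shifts a reaction energy by 3.0 kcal/mol and the difference within a pair by 0.3 kcal/mol, median sizes; in eight pairs out of ten the difference changes by at most 0.6 kcal/mol; ranking is possible at M06-2X/def2-TZVP for 144 pairs: at ωB97M-V/def2-TZVP the ranking comes out the same in 134, opposite in none, too close to call in 10; that count includes this pair.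

In the case of one more pair from this class, carry the difference at M06-2X/def2-TZVP over unchanged; eight times out of ten the difference at ωB97M-V/def2-TZVP lies within 0.6 kcal/mol of that; in 134 of the 144 ranked pairs the lower member stays the same; one reaction energy alone shifts by 3.0 kcal/mol in the median, at least double the 0.3 kcal/mol of a difference; the 0.6 kcal/mol reflects how the differences scatter, not how accurate either level is.

The rule, applied to this pair, misses by 0.3 kcal/mol, within the 0.6 kcal/mol allowed; at M06-2X/def2-TZVP as at ωB97M-V/def2-TZVP, the lower reaction energy belongs to the acetyl member.

How often such an estimate holds was counted on some computed cases of the class; for further cases it may hold less often.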